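`C/[N:8]=[N+:4](\C)[N-:1]c1ccc(F)cc1.Br[C:5]#[CH:6]>>C[N:8]1[N:4](C)[N:1](c2ccc(F)cc2)[C:5](Br)=[CH:6]1`

`C/[N:8]=[N+:4](\C)[N-:1]C(=O)C(F)(F)F.Br[C:5]#[CH:6]>>C[N:8]1[N:4](C)[N:1](C(=O)C(F)(F)F)[C:5](Br)=[CH:6]1`

Read from left to right, both reactions drawn here are of one class: each is a 1,3-dipolar cycloaddition of an azimine to an alkyne.

The 4-fluorophenyl member and the trifluoroacetyl member have the same alkyne, bromoethyne, and the same azimine core. In the alkyne, C5 carries the bromine, C6 carries the hydrogen, and a triple bond joins the two carbons. The azimine is an open chain of three nitrogen atoms, N8, N4 and N1. N4 stands in the middle, with a methyl group and the formal positive charge. N8 stands at one end, with a second methyl group and a double bond to N4. N1 stands at the other end, with the formal negative charge. Two bonds form in each reaction: N8-C6 and N1-C5. No bond breaks as drawn. N8-N4 drops to a single bond, and C6-C5 becomes a double bond. The one group that is changed stands directly on N1, one of the two azimine atoms that receive a new bond. In the 4-fluorophenyl member, N1 is attached to a benzene ring through the ring carbon opposite the fluorine. In the trifluoroacetyl member, N1 is attached to a carbonyl carbon that also carries a trifluoromethyl group. Each product is an uncharged five-membered ring of N8, N4, N1, C5 and C6, with methyl groups on N8 and N4, bromine on C5, hydrogen on C6 and the varied group on N1.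

Either member's barrier starts from the separated molecules; every barrier below is computed at B3LYP-D3(BJ)/def2-SVP in the gas phase; gaps of 1.0 kcal/mol or less are left uncalled; both kinds of energy rest on the geometries computed at B3LYP-D3(BJ)/def2-SVP, and the harmonic frequencies are computed there too; the free energies are for 298.15 K, each molecule taken as an ideal gas at 1 atm; from two separated molecules a barrier in free energy also counts the free motion that is lost when the two move as one at the saddle point, which the electronic energy leaves out.

For the 4-fluorophenyl member the barrier in electronic energy is 11.2 kcal/mol, for the trifluoroacetyl member it is 7.8 kcal/mol; the gap is 3.4 kcal/mol, and the lower barrier is the trifluoroacetyl member's.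

The 4-fluorophenyl member's barrier stands at 23.4 kcal/mol and the trifluoroacetyl member's at 20.5 kcal/mol in free energy: the two lie 2.9 kcal/mol apart, and the trifluoroacetyl member has the lower barrier.

Between electronic energy and free energy the two barriers move by +12.2 kcal/mol (the 4-fluorophenyl member) and +12.7 kcal/mol (the trifluoroacetyl member); taken as the trifluoroacetyl member's barrier less the 4-fluorophenyl member's, the gap is -3.4 kcal/mol in electronic energy and -2.9 kcal/mol in free energy, a move of 0.5 kcal/mol.

Over 532 counted pairs, made of 359 reactions of this class, the median size of a barrier's move is 13.1 kcal/mol, that of a gap's move 0.5 kcal/mol; 1.0 kcal/mol or less holds for eight of ten gaps; of the 355 pairs whose gap is called in electronic energy, the order is kept in free energy by 315, turned round by 1 and too close to call for 39; the count holds this pair too.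

For a further pair of this class, the gap in electronic energy stands for the gap in free energy, give or take 1.0 kcal/mol in eight cases of ten; a barrier by itself moves by 13.1 kcal/mol in the median, at least twice as far as a gap (0.5 kcal/mol); the 1.0 kcal/mol comes from the spread of the gaps' moves and holds nothing of the error of the harmonic treatment.

For this pair the gap's move is 0.5 kcal/mol: within the 1.0 kcal/mol of eight in ten; the order of the two holds, with the trifluoroacetyl member the lower in electronic energy as in free energy.

How often such an estimate holds was counted on some computed cases of the class; for further cases it may hold less often.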